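Look at the structures first, and ask what sits on the atoms that are going to react. In the alkene `C/[CH:1]=[CH:3]\Br`, C1 carries a methyl group and C3 carries a bromine, and each of the two carbons also keeps one hydrogen. In the peracid `Clc1ccc([C:8](=[O:6])[O:9][OH:2])cc1`, O2 is the outer oxygen of the peroxide link: it holds H2 and is bonded to O9. O9 sits on C8, C8 also bears the carbonyl oxygen O6, and C8 is attached to a chlorinated benzene ring.

Now put the two sides next to each other: `C/[CH:1]=[CH:3]\Br.Clc1ccc([C:8](=[O:6])[O:9][OH:2])cc1>>C[C@@H:1]1[C@H:3](Br)[O:2]1.Clc1ccc([C:8]([OH:6])=[O:9])cc1`. What must change? Three bonds form, namely C1-O2, C3-O2 and H2-O6. Two bonds break, namely O2-H2 and O2-O9. So O2 ends up in a three-membered ring with C1 and C3, and C1-C3 drops to a single bond, with the methyl group still on C1 and the bromine still on C3. On the other fragment, the former H2 now stands on O6, C8-O6 drops to a single bond and O9-C8 rises to a double bond, and that gives a carboxylic acid.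

The step drawn here, read from left to right, is an epoxidation of an alkene by a peracid (the Prilezhaev reaction).

The saddle point and the minima on both sides were optimised at B3LYP-D3(BJ)/def2-SVP, and every other level here is a single point on those geometries. So what is open? How high is the barrier, and how far does that number differ from one level to another? Which way does each shift go?

What follows is electronic energy at B3LYP-D3(BJ)/def2-SVP in the gas phase, with each barrier counted from the separated molecules, wherever nothing else is named.

Begin with the shifts, and change the basis set alone: from B3LYP-D3(BJ)/def2-SVP to B3LYP-D3(BJ)/def2-TZVP//B3LYP-D3(BJ)/def2-SVP the barrier, counted from the separated molecules, rises by 1.2 kcal/mol; both barriers are in electronic energy in the gas phase. Now take a level with another functional as well as another basis set: from B3LYP-D3(BJ)/def2-SVP to PBE0-D3(BJ)/def2-TZVP//B3LYP-D3(BJ)/def2-SVP the barrier, counted from the separated molecules, rises by 4.6 kcal/mol; both barriers are in electronic energy in the gas phase. The next level also differs in both respects: from B3LYP-D3(BJ)/def2-SVP to ωB97X-D/def2-TZVP//B3LYP-D3(BJ)/def2-SVP the barrier, counted from the separated molecules, rises by 11.1 kcal/mol; both barriers are in electronic energy in the gas phase. One level remains, and it too differs in both: from B3LYP-D3(BJ)/def2-SVP to M06-2X/6-31G(d)//B3LYP-D3(BJ)/def2-SVP the barrier, counted from the separated molecules, rises by 13.3 kcal/mol; both barriers are in electronic energy in the gas phase.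

And the barriers themselves? Take them in the same order, starting from the level of the geometry, where the step has a barrier that comes to 13.8 kcal/mol in electronic energy above the separated molecules at B3LYP-D3(BJ)/def2-SVP in the gas phase. Next you read a barrier that comes to 15.0 kcal/mol in electronic energy above the separated molecules at B3LYP-D3(BJ)/def2-TZVP//B3LYP-D3(BJ)/def2-SVP in the gas phase. After that stands a barrier that comes to 18.4 kcal/mol in electronic energy above the separated molecules at PBE0-D3(BJ)/def2-TZVP//B3LYP-D3(BJ)/def2-SVP in the gas phase. The following level brings a barrier that comes to 24.9 kcal/mol in electronic energy above the separated molecules at ωB97X-D/def2-TZVP//B3LYP-D3(BJ)/def2-SVP in the gas phase. The final level of the series brings a barrier that comes to 27.1 kcal/mol in electronic energy above the separated molecules at M06-2X/6-31G(d)//B3LYP-D3(BJ)/def2-SVP in the gas phase.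

What about the two ends of the step, with the products set against the reactants? Again, start from the level of the geometry, where the step has a reaction energy of -49.5 kcal/mol in electronic energy between the separate, relaxed molecules of the two sides at B3LYP-D3(BJ)/def2-SVP in the gas phase. Then you have a reaction energy of -47.1 kcal/mol in electronic energy between the separate, relaxed molecules of the two sides at B3LYP-D3(BJ)/def2-TZVP//B3LYP-D3(BJ)/def2-SVP in the gas phase. Next comes a reaction energy of -51.9 kcal/mol in electronic energy between the separate, relaxed molecules of the two sides at PBE0-D3(BJ)/def2-TZVP//B3LYP-D3(BJ)/def2-SVP in the gas phase. After it stands a reaction energy of -52.2 kcal/mol in electronic energy between the separate, relaxed molecules of the two sides at ωB97X-D/def2-TZVP//B3LYP-D3(BJ)/def2-SVP in the gas phase. The series closes with a reaction energy of -55.2 kcal/mol in electronic energy between the separate, relaxed molecules of the two sides at M06-2X/6-31G(d)//B3LYP-D3(BJ)/def2-SVP in the gas phase.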